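Which groups sit on or next to the reacting atoms in `C=CC[N:1]=[N+:2]=[N-:9].CCOC[C:6]#[CH:7]>>C=CC[n:1]1[n:2][n:9][cH:7][c:6]1COCC`? As drawn, from left to right, this step is a 1,3-dipolar cycloaddition of an azide to an alkyne. The azide is allyl azide, and its allyl group is attached to N1 through a methylene carbon. N2 is the central nitrogen, with the formal positive charge, and N9 is the terminal nitrogen, with the formal negative charge. And what do you see on the alkyne? C7 bears a hydrogen, and C6 bears a methylene group joined to the oxygen of an ethyl ether. Which new bonds do you need? Two: N1-C6 forms and N9-C7 forms. What do they make? The product has a five-membered triazole ring, running N1, N2, N9, C7, C6, with the allyl group and the ethoxymethyl group on neighbouring ring atoms. C6-C7, a triple bond in the alkyne, is a ring bond in the product, and so is N1-N2, a double bond in the azide as drawn.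

The zero of every barrier is the separated molecules; one level serves throughout, B3LYP-D3(BJ)/def2-SVP, and the energies are electronic; the geometries are those optimised in the gas phase, and a solvent model enters by single-point energies on them. For this step a barrier of 10.1 kcal/mol in the gas phase stands beside one of 11.8 kcal/mol in a conductor-like polarizable continuum model of toluene; that makes a shift of +1.7 kcal/mol. With 486 steps of this class counted, the median shift of the barrier is +1.1 kcal/mol; eight of ten lie between +0.6 kcal/mol and +1.7 kcal/mol; this step, itself counted, lies at the upper edge of that span. With a further step of the class in view, the class's rule gives that step's barrier in the conductor-like model of toluene as the one in the gas phase plus 1.1 kcal/mol, in most cases within 0.6 kcal/mol, the span's greatest distance from the median; the margin speaks of the shift alone and leaves open whether the continuum model is right; with 0.6 kcal/mol of margin on 1.1 kcal/mol, eight cases of ten share the sign of the shift, while its size runs from +0.6 kcal/mol to +1.7 kcal/mol. On the present step 10.1 kcal/mol plus 1.1 kcal/mol comes out at 11.2 kcal/mol, beside 11.8 kcal/mol computed in the conductor-like model of toluene; the gap, 0.6 kcal/mol, lies inside the margin; with nothing added the gap would be 1.7 kcal/mol.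

How often such an estimate holds was counted on some computed cases of the class; for further cases it may hold less often.

B3LYP-D3(BJ)/def2-SVP puts this step's gas-phase barrier too low: on the same geometries ωB97M-V/def2-TZVP gives 17.3 kcal/mol.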